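The question is what "the barrier" of the step `COc1ccc(/[CH:1]=[CH:4]\[CH2:2][N:5]=[N+:6]=[N-:3])cc1>>COc1ccc([C@@H:1]([CH:4]=[CH2:2])[N:3]=[N+:6]=[N-:5])cc1` comes to, and how many numbers one and the same saddle point can carry.

The bond N3-C1 has to be made and the bond N5-C2 has to be broken. In the drawn reactant the azide chain N5, N6, N3 hangs on the methylene carbon C2, and N3 is its free end. C2 is joined through C4 to C1, which carries the methoxyphenyl ring, and C1 and C4 share the double bond. In the drawn product the chain hangs on C1 through N3, and N5 is the free end. C2-C4 rises to a double bond, and C4-C1 drops to a single bond. C1 now bears four different groups: a hydrogen, the ring, the azide and the alkene unit. The step drawn here, read from left to right, is a [3,3]-sigmatropic shift of an allylic azide (Winstein rearrangement).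

The structures leave several matters open. How high does the saddle point stand above the reactant? When the geometries stay and only the energy method changes, what becomes of that height? How far does it move against the method that produced the geometries? What does a surrounding solvent do to it? And where does the step end?

An energy enters here, and its terms come with it: energies are given in electronic energy at ωB97M-V/def2-TZVP//B3LYP-D3(BJ)/def2-SVP in the gas phase, unless something else is named, and a barrier is counted from the reactant at its lowest located minimum. For the passage of the azide chain from C2 to C1, the calculation arrives at a barrier of 28.2 kcal/mol in electronic energy above the reactant at its lowest located minimum at ωB97M-V/def2-TZVP//B3LYP-D3(BJ)/def2-SVP in the gas phase.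

The next comparison keeps the structures and changes only the method that evaluates them. Side by side, on the geometries optimised at B3LYP-D3(BJ)/def2-SVP, the saddle point's and those of the minima on both sides, the barrier in electronic energy above the reactant at its lowest located minimum in the gas phase comes to 26.0 kcal/mol at B3LYP-D3(BJ)/def2-SVP, 28.8 kcal/mol at M06-2X/6-311+G(d,p), 28.8 kcal/mol at M06-2X/6-31G(d), 29.8 kcal/mol at PBE0-D3(BJ)/def2-SVP and 28.2 kcal/mol at ωB97M-V/def2-TZVP.

Each of these can also be held against the method that produced the geometries. Going from B3LYP-D3(BJ)/def2-SVP to M06-2X/6-311+G(d,p)//B3LYP-D3(BJ)/def2-SVP, in electronic energy in the gas phase, raises the barrier, counted from the reactant at its lowest located minimum, by 2.8 kcal/mol. Likewise, going from B3LYP-D3(BJ)/def2-SVP to M06-2X/6-31G(d)//B3LYP-D3(BJ)/def2-SVP, in electronic energy in the gas phase, raises the barrier, counted from the reactant at its lowest located minimum, by 2.8 kcal/mol. In the same comparison, going from B3LYP-D3(BJ)/def2-SVP to PBE0-D3(BJ)/def2-SVP//B3LYP-D3(BJ)/def2-SVP, in electronic energy in the gas phase, raises the barrier, counted from the reactant at its lowest located minimum, by 3.8 kcal/mol.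

The medium is a separate question from the method, and four continuum treatments address it. For the first, going from the gas phase to a conductor-like polarizable continuum model of acetonitrile at B3LYP-D3(BJ)/def2-SVP, in electronic energy, lowers the barrier, counted from the reactant at its lowest located minimum, by 2.1 kcal/mol. With the second model of that solvent, going from the gas phase to the SMD (solvation model based on density) continuum model of acetonitrile at B3LYP-D3(BJ)/def2-SVP, in electronic energy, lowers the barrier, counted from the reactant at its lowest located minimum, by 2.2 kcal/mol. The other solvent also comes with two models. In the first of them, going from the gas phase to a conductor-like polarizable continuum model of toluene at B3LYP-D3(BJ)/def2-SVP, in electronic energy, lowers the barrier, counted from the reactant at its lowest located minimum, by 1.1 kcal/mol. In the second, going from the gas phase to the SMD (solvation model based on density) continuum model of toluene at B3LYP-D3(BJ)/def2-SVP, in electronic energy, moves the barrier, counted from the reactant at its lowest located minimum, by 0.9 kcal/mol, which counts as about the same.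

What remains is where the step leads. The step ends with a 3.1 kcal/mol reaction energy in electronic energy between the minima at the two ends of the path at B3LYP-D3(BJ)/def2-SVP in the gas phase. The path closes with a 1.8 kcal/mol reaction energy in electronic energy between the minima at the two ends of the path at ωB97M-V/def2-TZVP//B3LYP-D3(BJ)/def2-SVP in the gas phase.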